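I start with what is drawn. The reaction is `O=[C:3]=[CH:4]Br.C[Si](C)(C)OC[CH:8]=[O:9]>>C[Si](C)(C)OC[C@H:8]1[C@H:4](Br)[C:3](=O)[O:9]1`. One partner is `O=[C:3]=[CH:4]Br` and the other is `C[Si](C)(C)OC[CH:8]=[O:9]`. The second member swaps in `O=[C:3]=[CH:4]F` and keeps the same aldehyde partner. C4 carries one hydrogen and the halogen, bromine in one member, fluorine in the other. C3 is the central ketene carbon. C8 is the aldehyde carbon and carries the silyl ether arm. O9 is its oxygen. I commit to the bonds: C4-C8 forms and C3-O9 forms. The product is drawn with a four-membered ring. So the one change sits on C4, an atom that gains a bond.

Now for what one would expect from the structures. The forecaster reasoned that C4 would carry negative charge at the saddle point. It argued that the lone pairs of fluorine would push density into the ketene and make C3 less electrophilic. Those lone pairs should also sit uncomfortably close to the charge on C4. Bromine should donate less, and it should spread that charge through its large polarizable cloud. The forecaster expected the bromo member to have the lower barrier, and it guessed a size for the gap.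

The level is ωB97M-V/def2-TZVP//B3LYP-D3(BJ)/def2-SVP in the gas phase and the energies are given in electronic energy, unless something else is named; a barrier is counted from the separated molecules. On the two halogens, the blind forecast that the bromo member would have the lower barrier does not hold: the barrier in electronic energy above the separated molecules at ωB97M-V/def2-TZVP//B3LYP-D3(BJ)/def2-SVP in the gas phase for the fluoro member, 9.6 kcal/mol, is lower than that for the bromo member, 15.8 kcal/mol. The blind forecast of 2.0 kcal/mol for the gap by which the bromo member would lie below the other, both barriers taken in electronic energy above the separated molecules at ωB97M-V/def2-TZVP//B3LYP-D3(BJ)/def2-SVP in the gas phase, came out 8.2 kcal/mol too large. In the calculation, the barrier in electronic energy above the separated molecules at ωB97M-V/def2-TZVP//B3LYP-D3(BJ)/def2-SVP in the gas phase of the bromo member lies 6.2 kcal/mol above that of the fluoro member.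

Now I look at each transition state. By bond order is meant the Wiberg bond order in the IAO basis, at B3LYP-D3(BJ)/def2-SVP. The halogen stands on C4. The bond to ask about next is C4-C8. C4-C8 at the transition state of the bromo member, 2.19 Å, is shorter than that bond at the transition state of the fluoro member, 2.30 Å. Then I take C3-O9 and the progress of both forming bonds. The two members are about the same in the C3-O9 distance and the mean share of their change in bond order that the two forming bonds have made, all at the transition state. I check each structure on its own. C4-C8 and C3-O9 are about equally far along at the transition state of the bromo member. Likewise, C3-O9 and C4-C8 are about equally far along at the transition state of the fluoro member. How evenly do the two forming bonds change? The synchronicity at the transition state of the fluoro member, 0.92, is smaller than that at the transition state of the bromo member, 0.99. And where on the path do the saddle points sit? The transition state is early in both members.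

I also take the second pair of barriers from the calculation: the barrier in electronic energy above the separated molecules at B3LYP-D3(BJ)/def2-SVP in the gas phase for the bromo member, 11.7 kcal/mol, is higher than that for the fluoro member, 5.6 kcal/mol. Now the end of the step. The reaction energy in electronic energy between the separate, relaxed molecules of the two sides at ωB97M-V/def2-TZVP//B3LYP-D3(BJ)/def2-SVP in the gas phase for the fluoro member, -47.8 kcal/mol, is lower than that for the bromo member, -39.6 kcal/mol. Does the C4-C8 distance at the transition state go along with the barrier here? In this pair the lower barrier in electronic energy above the separated molecules at ωB97M-V/def2-TZVP//B3LYP-D3(BJ)/def2-SVP in the gas phase goes with the longer C4-C8 distance at the transition state.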